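`O=[C:6]1[CH2:1][CH2:9][N:7]1C1CCC1`

Keep your eye on the bonds C1-C6 and C9-N7 as you read this reaction: `O=[C:6]1[CH2:1][CH2:9][N:7]1C1CCC1>>O=[C:6]=[N:7]C1CCC1.[CH2:1]=[CH2:9]`. As drawn, from left to right, this step is a [2+2] cycloreversion of a beta-lactam to an alkene and an isocyanate. What is the molecule on the left? It is a four-membered lactam ring whose nitrogen bears a cyclobutyl group. In the ring, C6 is the carbonyl carbon, bonded to C1 and N7; C1 and C9 are methylene carbons, each with two hydrogens, bonded to each other; C9 is bonded to N7. What stands on the right? You have two separate molecules: ethene, made of C1 and C9, and cyclobutyl isocyanate, in which N7 links the cyclobutyl group to C6 and C6 carries the oxygen. Which bonds are gone? C1-C6 breaks, and C9-N7 breaks. What is new on the right? You get a second bond between partners already joined: C1-C9 rises to a double bond, and N7-C6 rises to a double bond. Reaction energies are differences between the separate, relaxed molecules of the two sides; the energies are electronic, in the gas phase; both levels are run on one set of geometries, from B3LYP-D3(BJ)/def2-SVP. The reaction energy of this step is 16.4 kcal/mol at M06-2X/def2-TZVP, 18.5 kcal/mol at ωB97M-V/def2-TZVP: a shift of +2.1 kcal/mol. Within the class, over 46 counted steps, the shift has its median at +2.5 kcal/mol; +1.6 kcal/mol to +3.2 kcal/mol holds eight of ten; this step, one of those counted, lies inside that span. With a further step of this class in hand, add 2.5 kcal/mol to its reaction energy at M06-2X/def2-TZVP to estimate the one at ωB97M-V/def2-TZVP; 0.9 kcal/mol is the margin, as far as that span reaches from the median; it is the shift's spread that the margin measures: how near either level comes to the true value is another matter. This step by the rule: 16.4 kcal/mol plus 2.5 kcal/mol comes to 18.9 kcal/mol, where ωB97M-V/def2-TZVP gives 18.5 kcal/mol; the difference, 0.4 kcal/mol, is inside the margin.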